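`O=[c:9]1[o:6][c:5](-c2ccc(-c3cc(F)cc(F)c3)o2)[n:8][s:2]1>>O=[C:9]=[O:6].Fc1cc(F)cc(-c2ccc([C:5]#[N+:8][S-:2])o2)c1`

`CC(=O)Oc1ccc(-[c:5]2[n:8][s:2][c:9](=O)[o:6]2)o1>>CC(=O)Oc1ccc([C:5]#[N+:8][S-:2])o1.O=[C:9]=[O:6]`

Each of the two reactions drawn here, read from left to right, is a loss of carbon dioxide from a 1,3,4-oxathiazol-2-one to a nitrile sulfide.

One group is swapped between the two structures: the 3,5-difluorophenyl member has a benzene ring with a fluorine at each meta position, and at that same spot the acetoxy member has an acetoxy group, bound through its ester oxygen. The rest of the drawing is shared. Each molecule has a five-membered oxathiazolone ring. Going round it: S2, C9, O6, C5, N8, with a carbonyl oxygen on C9. A furan ring hangs on C5, bonded through one of the two carbons beside the furan oxygen. The swapped group stands on the other carbon beside that oxygen. So it sits on no reacting atom and next to none: it is further off, across the furan from C5.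

Now the bonds, which are the same for both members. Two bonds break, C5-O6 and S2-C9, and that opens the ring in two places. No new bond joins atoms that were apart. C9 leaves with O6 and its carbonyl oxygen as carbon dioxide. C5, N8 and S2 stay on the furan as a chain, and that chain is the nitrile sulfide: a triple bond between C5 and N8, a formal plus charge on N8, a formal minus charge on S2. The furan and the swapped group come through as drawn, so each member gives carbon dioxide plus its own furyl nitrile sulfide.

The zero of both barriers is the reactant at its lowest located minimum; which barrier is the lower is said only for gaps over 1.0 kcal/mol; every barrier below is an electronic energy in the gas phase; one set of geometries, from B3LYP-D3(BJ)/def2-SVP, serves both levels.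

At B3LYP-D3(BJ)/def2-SVP one finds a barrier of 35.4 kcal/mol for the 3,5-difluorophenyl member and of 34.7 kcal/mol for the acetoxy member; with 0.7 kcal/mol between the two, the barriers are too close to call.

At B3LYP-D3(BJ)/def2-TZVP, the 3,5-difluorophenyl member has a barrier of 35.2 kcal/mol and the acetoxy member one of 33.6 kcal/mol; the gap is 1.6 kcal/mol, and the lower barrier is the acetoxy member's.

The change from B3LYP-D3(BJ)/def2-SVP to B3LYP-D3(BJ)/def2-TZVP moves the 3,5-difluorophenyl member's barrier by -0.2 kcal/mol and the acetoxy member's by -1.1 kcal/mol; taken as the acetoxy member's barrier less the 3,5-difluorophenyl member's, the gap is -0.7 kcal/mol at B3LYP-D3(BJ)/def2-SVP and -1.6 kcal/mol at B3LYP-D3(BJ)/def2-TZVP, a move of 0.9 kcal/mol.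

Over 189 counted pairs, made of 157 reactions of this class, the same change of level moves a barrier by 0.6 kcal/mol in the median and a pair's gap by 0.2 kcal/mol, sizes without sign; eight of ten gaps move by 0.4 kcal/mol or less; 73 of the pairs have a gap that is called at B3LYP-D3(BJ)/def2-SVP: at B3LYP-D3(BJ)/def2-TZVP the order is kept in 72 of these, turned round in none and too close to call in 1; this pair is one of those counted.

As for a further pair of this class, the gap at B3LYP-D3(BJ)/def2-TZVP is estimated as the gap at B3LYP-D3(BJ)/def2-SVP, plus or minus 0.4 kcal/mol in eight cases of ten; a single barrier is another matter: its median move, 0.6 kcal/mol, is at least twice the gap's, 0.2 kcal/mol; these numbers leave aside how near either level comes to the truth.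

For this pair the gap's move is 0.9 kcal/mol: beyond the 0.4 kcal/mol of eight in ten; and an order that cannot be called at B3LYP-D3(BJ)/def2-SVP is called at B3LYP-D3(BJ)/def2-TZVP: the lower barrier is the acetoxy member's.

How often such an estimate holds was counted on some computed cases of the class; for further cases it may hold less often.

Outside that comparison, on the same geometries, the more reliable ωB97M-V/def2-TZVP gives barriers of 43.9 kcal/mol for the 3,5-difluorophenyl member and 41.6 kcal/mol for the acetoxy member.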